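`[H]/[N:2]=[C:8]([O:6]C)/[C:3](O)=[C:4](\C)N`

Which groups sit at the reacting atoms? C8 carries the methoxy group through O6 and a double bond to the imine nitrogen N2, which bears one hydrogen; its neighbour C3 carries a hydroxyl group and a double bond to C4; C4 carries a methyl group and an amino group. The whole step, as drawn, is `[H]/[N:2]=[C:8]([O:6]C)/[C:3](O)=[C:4](\C)N>>C[O:6][C:4](C)(N)[C:3](O)=[C:8]=[NH:2]`. A carbon-oxygen bond forms, a carbon-oxygen bond breaks, a carbon-carbon single bond becomes a double bond and a carbon-carbon double bond becomes a single bond: this pattern the step shares with the other members of its class, steps that start from one molecule, all from two public data sets, all recomputed alike. Membership goes by the changing bonds and by which of them share an atom, not by what else the molecule bears; the largest member has 10 non-hydrogen atoms.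

What kind of molecule is the reactant? It is one open chain: an imidate at one end, joined through C8-C3 to a carbon-carbon double bond that bears both the hydroxyl and the amino group.

Which bonds change? The methoxy group changes carbon: C8-O6 breaks and C4-O6 forms. C3-C4 drops to a single bond, and C8-C3 rises to a double bond. At the saddle point four of the five labelled atoms, C3, C4, O6 and C8, form a ring, and N2 lies outside it.

What is new in the product? C4 is now a saturated carbon bearing the methoxy, methyl and amino groups, and C8, with no oxygen left on it, stands between double bonds to C3 and N2: a ketenimine.

The geometries come from B3LYP-D3(BJ)/def2-SVP; the barriers, electronic energies in the gas phase, count from the minimum at the reactant end of the path. This step's barrier reads 64.6 kcal/mol at B3LYP/def2-SVP and 64.1 kcal/mol at B3LYP-D3(BJ)/def2-SVP, a move by -0.5 kcal/mol. The 302 steps of its class computed alike show -0.4 kcal/mol in the median for that change, eight of ten between -1.1 kcal/mol and +0.2 kcal/mol: this step lies inside that span. The class's median move is small, -0.4 kcal/mol, so it is the allowance that counts; for a next step of this class computed alike, add the class's median to its barrier at B3LYP/def2-SVP and allow 0.7 kcal/mol either way for the barrier at B3LYP-D3(BJ)/def2-SVP: the sum lay that near in eight of ten or more of the steps counted. With nothing added this step's barriers at B3LYP/def2-SVP and at B3LYP-D3(BJ)/def2-SVP lie 0.5 kcal/mol apart; the class's median added gives a sum of 64.2 kcal/mol, 0.1 kcal/mol away: within the allowance. This step is itself among the 302 steps counted.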